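`C[C:4](/[CH:3]=[N:8]/c1ccc(C2OCCO2)cc1)=[N+:6]=[N-:1]`

Reading the drawing: C4 carries a methyl group, C3 carries one hydrogen, and N8 carries a para-substituted phenyl ring. The reaction as drawn is `C[C:4](/[CH:3]=[N:8]/c1ccc(C2OCCO2)cc1)=[N+:6]=[N-:1]>>C[c:4]1[cH:3][n:8](-c2ccc(C3OCCO3)cc2)[n:1][n:6]1`. The step drawn here, read from left to right, is a ring closure of an alpha-diazoimine to a 1,2,3-triazole.

The reactant is an open chain with N1, N6, C4, C3 and N8 in that order. N1 is the terminal nitrogen of the diazo group and bears the formal negative charge. N6 is the inner nitrogen, bears the formal positive charge, and is double-bonded to C4. A single bond joins C4 to C3, and C3 is double-bonded to N8, the imine nitrogen. The two ends of the chain are N1 and N8, and the reactant has no bond between them. On the phenyl ring, opposite the carbon that holds N8, sits a cyclic acetal. This acetal is a five-membered ring with two oxygens, attached through the carbon between those oxygens. The acetal and the methyl group are drawn unchanged on both sides of the arrow.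

The one bond that forms is N8-N1, and it closes the chain. No bond breaks. The new ring of the product has five atoms. Drawn with localised bonds, C3-C4 rises to a double bond and N8-C3 and C4-N6 each drop to a single bond, while N6-N1 is now a ring bond. The formal charges are gone, and N8 now bears the aryl group, C3 and N1.

Counted from the minimum at the reactant end of the path: electronic energies, gas phase, geometries from B3LYP-D3(BJ)/def2-SVP throughout. Between B3LYP-D3(BJ)/def2-SVP and ωB97M-V/def2-TZVP this step's barrier moves by +2.3 kcal/mol: from 6.6 kcal/mol to 8.9 kcal/mol. In its class, 31 steps computed alike, the same change comes to +2.3 kcal/mol in the median and to between +2.1 kcal/mol and +2.3 kcal/mol in eight of ten: this step lies at the upper edge of that span. Add the class's median to a barrier at B3LYP-D3(BJ)/def2-SVP: in eight of ten or more of these steps the sum lay within 0.2 kcal/mol of the barrier at ωB97M-V/def2-TZVP; on a next step of the class allow for as much. On this step itself 6.6 kcal/mol with the median added gives 8.9 kcal/mol, 0.0 kcal/mol from the 8.9 kcal/mol at ωB97M-V/def2-TZVP: within that allowance; without the median added the miss is 2.3 kcal/mol; this step is one of the 31 steps counted.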